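How high is the barrier of this step, when each kind of energy gives its own number?

Look at the drawing first: `c1coc([CH2:1][OH:6])n1.CC(C)[CH:5]=[O:4]>>c1coc([CH:1]=[O:6])n1.CC(C)[CH2:5][OH:4]`. C1 carries the hydroxyl oxygen O6, the hydrogen H1 and an oxazole ring, while C5 carries the carbonyl oxygen O4 and an isopropyl group. H1 moves from C1 to C5, and H6 moves from O6 to O4. So the H1-C1 and O6-H6 bonds break, and the H1-C5 and H6-O4 bonds form. C1-O6 rises to a double bond, and C5-O4 drops to a single bond. The step drawn here, read from left to right, is an uncatalysed transfer of two hydrogens from an alcohol to a carbonyl group.

The forecaster pictured H1 moving as a hydride and H6 as a proton in one motion. The forecaster reasoned that no metal or acid would be there to polarize the carbonyl. The forecaster expected the oxazole ring to lower the barrier a little, and it expected the isopropyl group to work against that. For the two ends, it reasoned that one aldehyde and one alcohol would trade places with another pair. It expected the new aldehyde to gain from conjugation with the ring, and it reasoned that the step would run downhill.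

Now we need a reference point. The setting, unless another is named: electronic energy, ωB97M-V/def2-TZVP//B3LYP-D3(BJ)/def2-SVP, the gas phase, with a barrier measured from the separated molecules. The calculation arrives at a 30.4 kcal/mol barrier in electronic energy above the separated molecules at ωB97M-V/def2-TZVP//B3LYP-D3(BJ)/def2-SVP in the gas phase. The blind forecast of 43.0 kcal/mol for the barrier in electronic energy above the separated molecules at ωB97M-V/def2-TZVP//B3LYP-D3(BJ)/def2-SVP in the gas phase turned out 12.6 kcal/mol too high.

Let us go through the kinds of energy, starting from that bare electronic value. Next in line is a 27.8 kcal/mol barrier in electronic energy with zero-point energy above the separated molecules at ωB97M-V/def2-TZVP//B3LYP-D3(BJ)/def2-SVP in the gas phase. After that stands a 26.9 kcal/mol barrier in enthalpy above the separated molecules at ωB97M-V/def2-TZVP//B3LYP-D3(BJ)/def2-SVP in the gas phase. Free energy opens with a 40.8 kcal/mol barrier in free energy (harmonic, 1 atm) above the separated molecules at ωB97M-V/def2-TZVP//B3LYP-D3(BJ)/def2-SVP in the gas phase. The other standard state shows a 38.9 kcal/mol barrier in free energy (harmonic, 1 M) above the separated molecules at ωB97M-V/def2-TZVP//B3LYP-D3(BJ)/def2-SVP in the gas phase.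

The treatment of low modes after Grimme gives each vibration an entropy between that of a harmonic oscillator and that of a free rotor, the softer the vibration the closer to the rotor, and zero-point energy and enthalpy stay harmonic. With that treatment comes a 41.6 kcal/mol barrier in free energy (low modes after Grimme, 1 atm) above the separated molecules at ωB97M-V/def2-TZVP//B3LYP-D3(BJ)/def2-SVP in the gas phase. Its counterpart on the other standard state is a 39.7 kcal/mol barrier in free energy (low modes after Grimme, 1 M) above the separated molecules at ωB97M-V/def2-TZVP//B3LYP-D3(BJ)/def2-SVP in the gas phase.

Now keep the geometries and change the method: on the geometries optimised at B3LYP-D3(BJ)/def2-SVP, the saddle point's and those of the minima on both sides, the barrier in electronic energy above the separated molecules in the gas phase comes to 20.7 kcal/mol at B3LYP-D3(BJ)/def2-SVP, 29.3 kcal/mol at M06-2X/def2-TZVP, 22.6 kcal/mol at PBE0-D3(BJ)/def2-TZVP and 30.4 kcal/mol at ωB97M-V/def2-TZVP. Take the shifts one at a time. Set against B3LYP-D3(BJ)/def2-SVP, M06-2X/def2-TZVP//B3LYP-D3(BJ)/def2-SVP raises the barrier, counted from the separated molecules, by 8.6 kcal/mol; both barriers are in electronic energy in the gas phase. Likewise, set against B3LYP-D3(BJ)/def2-SVP, PBE0-D3(BJ)/def2-TZVP//B3LYP-D3(BJ)/def2-SVP raises the barrier, counted from the separated molecules, by 1.9 kcal/mol; both barriers are in electronic energy in the gas phase.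

The continuum solvents come last. To begin, at B3LYP-D3(BJ)/def2-SVP, in electronic energy, a conductor-like polarizable continuum model of acetonitrile in place of the gas phase moves the barrier, counted from the separated molecules, by 0.7 kcal/mol: the two values count as about the same. Next, at B3LYP-D3(BJ)/def2-SVP, in electronic energy, the SMD (solvation model based on density) continuum model of acetonitrile in place of the gas phase moves the barrier, counted from the separated molecules, by 0.1 kcal/mol: the two values count as about the same. For the other solvent, at B3LYP-D3(BJ)/def2-SVP, in electronic energy, a conductor-like polarizable continuum model of toluene in place of the gas phase moves the barrier, counted from the separated molecules, by 0.5 kcal/mol: the two values count as about the same. Finally, at B3LYP-D3(BJ)/def2-SVP, in electronic energy, the SMD (solvation model based on density) continuum model of toluene in place of the gas phase moves the barrier, counted from the separated molecules, by 0.6 kcal/mol: the two values count as about the same.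

Where does the step lead? The step has a reaction energy of 3.7 kcal/mol in electronic energy between the separate, relaxed molecules of the two sides at ωB97M-V/def2-TZVP//B3LYP-D3(BJ)/def2-SVP in the gas phase. The blind forecast of -3.0 kcal/mol for the reaction energy in electronic energy between the separate, relaxed molecules of the two sides at ωB97M-V/def2-TZVP//B3LYP-D3(BJ)/def2-SVP in the gas phase turned out 6.7 kcal/mol too low. The path has a reaction energy of 5.4 kcal/mol in electronic energy between the minima at the two ends of the path at ωB97M-V/def2-TZVP//B3LYP-D3(BJ)/def2-SVP in the gas phase. It also has a reaction energy of 4.3 kcal/mol in electronic energy between the minima at the two ends of the path at B3LYP-D3(BJ)/def2-SVP in the gas phase.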